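Start with what you can read off the drawing, the groups on and next to the reacting atoms: `N[CH:8]=[O:5].C[CH:6]1N[C:4]1(C)[OH:1]>>C[CH:6](N[C:4](C)=[O:1])[CH:8](N)[OH:5]`. What changes in this step is this: a carbon-carbon bond forms, a hydrogen-oxygen bond forms, a carbon-carbon bond breaks, a hydrogen-oxygen bond breaks, a carbon-oxygen single bond becomes a double bond and a carbon-oxygen double bond becomes a single bond; the class of this step holds steps that start from two molecules, taken from a public data set and computed anew, that share one pattern of such changes with it. For the class it counts which bonds change and which of them share an atom, nothing else in the molecules; no member has more than 10 non-hydrogen atoms. What are the two molecules? The first is formamide: C8 carries a hydrogen and an amino group and is double-bonded to O5. The second is an aziridine, a three-membered ring of C4, C6 and a nitrogen that bears a hydrogen. What sits on its ring carbons? C6 has a methyl group and a hydrogen; C4 has a methyl group and the hydroxyl group with O1 and H1. Where does H1 end up? You can see it on O5 in the product: O1-H1 breaks and O5-H1 forms. Which bond of the ring is lost? C6-C4 breaks, the three-membered ring opens, and C8-C6 forms as the new carbon-carbon bond. C4-O1 rises to a double bond, and C8-O5 drops to a single bond. At the saddle point the reacting atoms C8, C6, C4, O1, H1 and O5 form a ring of six atoms. The product is an open-chain amide: C4 is its carbonyl carbon, and C8 now bears a hydroxyl group and its amino group. Barriers from the separated molecules, in electronic energy, in the gas phase, on geometries optimised at B3LYP-D3(BJ)/def2-SVP. This step's barrier is 39.7 kcal/mol at B3LYP/def2-SVP and 32.4 kcal/mol at B3LYP-D3(BJ)/def2-SVP: it moves by -7.3 kcal/mol. For that change the class's median is -6.4 kcal/mol over 119 steps computed alike; eight of ten lie between -8.1 kcal/mol and -5.0 kcal/mol; this step lies inside that span. What carries over to a next step computed alike is the barrier at B3LYP/def2-SVP plus the class's median, with an allowance of 1.7 kcal/mol, as an estimate of the barrier at B3LYP-D3(BJ)/def2-SVP: of the steps counted, eight of ten or more bear that out. This step's own barriers, 39.7 kcal/mol at B3LYP/def2-SVP and 32.4 kcal/mol at B3LYP-D3(BJ)/def2-SVP, differ by 7.3 kcal/mol; the sum with the median, 33.3 kcal/mol, is 0.9 kcal/mol off, within the allowance. This step is itself among the 119 steps counted.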